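What does it take for this four-membered ring to open, and which bonds change on the way?

Let us begin at the reactant end of the path, where every bond stands as drawn. The reaction is `C1CC1[C@H:2]1[CH:7]=[N:8][CH2:6]1>>C1CC1/[CH:2]=[CH:7]\[N:8]=[CH2:6]`. As drawn, from left to right, this step is a four-electron ring opening of a 1-azetine.

Read the left side with me, atom by atom. C2, C7, N8 and C6 make up a four-membered ring. C7 and N8 share the double bond of that ring, C6 is a methylene carbon, and C2 carries one hydrogen and a three-membered carbon ring as its substituent. Now read along the right side. C2 is double-bonded to C7, C7 is singly bonded to N8, and N8 is double-bonded to C6, which has become a methylene end. This is an open chain, and the three-membered ring still stands on C2, drawn the same on both sides.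

Comparing the two sides tells us what must change. C2-C6 breaks, and it is the only bond that does. C2-C7 rises to a double bond, N8-C6 rises to a double bond, and C7-N8 drops to a single bond.

Energies and bond orders enter now, and two conventions go with them. The level is B3LYP-D3(BJ)/def2-SVP in the gas phase and the energies are given in electronic energy, unless something else is named; a barrier is counted from the minimum at the reactant end of the path. Bond orders are Wiberg bond orders in the IAO basis.

Take C2-C6, the bond that breaks, and keep your eye on it. In the calculation, at 22% of the stretch of the path in which the bonds change the electronic energy at B3LYP-D3(BJ)/def2-SVP in the gas phase is 28.6 kcal/mol above the minimum at the reactant end of the path, with C2-C6 at 1.95 Å (bond order 0.82).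

How high does the path reach? The step has a barrier of 37.1 kcal/mol in electronic energy above the minimum at the reactant end of the path at B3LYP-D3(BJ)/def2-SVP in the gas phase. Beside it stands a barrier of 40.9 kcal/mol in electronic energy above the minimum at the reactant end of the path at ωB97M-V/def2-TZVP//B3LYP-D3(BJ)/def2-SVP in the gas phase.

Where does the transition state lie? The transition state lies at 45% of the stretch of the path in which the bonds change. Judged by how far the bond changes have come, the transition state is central.

At what point on the path is C2-C6 half changed? C2-C6 is half changed at 49% of the stretch of the path in which the bonds change.

Do the bonds change in separate stages? Along the path the bonds change in one stage.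

Return now to C2-C6, on the product side of the transition state. There, at 78% of the stretch of the path in which the bonds change the electronic energy at B3LYP-D3(BJ)/def2-SVP in the gas phase is 23.1 kcal/mol above the minimum at the reactant end of the path, with C2-C6 at 2.40 Å (bond order 0.21). The point at 78% of that stretch is not the path's end: its energy stands 30.6 kcal/mol above the minimum at the product end of the path. The step shows a -7.5 kcal/mol reaction energy in electronic energy between the minima at the two ends of the path at B3LYP-D3(BJ)/def2-SVP in the gas phase.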